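`C[C:8]1=[C:5](F)[CH2:2][C:9](=O)[O:4][CH2:6]1`

The bonds to be broken and made, C2-C9, C6-O4, C2-C5, C8-C6, O4-C9 and C5-C8, are all bonds of the ring of the reactant in this reaction: `C[C:8]1=[C:5](F)[CH2:2][C:9](=O)[O:4][CH2:6]1>>C[C:8]([C:5](F)=[CH2:2])=[CH2:6].O=[C:9]=[O:4]`. The step drawn here, read from left to right, is a retro-hetero-Diels-Alder loss of carbon dioxide from a 3,6-dihydro-2-pyranone to a diene.

The reactant has a six-membered ring of five carbon atoms and one oxygen atom. Going round it, C8 is joined by a double bond to C5, C5 by a single bond to the methylene carbon C2, and C2 to the carbonyl carbon C9. C9 is joined to the ring oxygen O4, O4 to the methylene carbon C6, and C6 closes the ring at C8. C8 bears a methyl group and C5 bears a fluorine atom, and neither of these two ring atoms carries hydrogen. C2 and C6 each carry two hydrogen atoms. C9 and O4 form the ester group of the ring, and the carbonyl oxygen on C9 carries no label; its double bond to C9 stands on both sides of the reaction. No hydrogen atom changes its place, and the bonds to the fluorine atom and the methyl group stay as drawn.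

Two bonds break, C2-C9 and C6-O4, and the ring is gone. C2-C5 rises to a double bond, C8-C6 rises to a double bond, and C5-C8 drops to a single bond. The new diene `[CH2:6]=[C:8](C)[C:5](=[CH2:2])F` has methylene ends at C2 and C6, with the fluorine atom on C5 and the methyl group on C8. O4-C9 rises to a double bond, and C9 now bears two double bonds to oxygen in carbon dioxide, `O=C=O`.

Barriers from the reactant at its lowest located minimum, in electronic energy, in the gas phase, on geometries optimised at B3LYP-D3(BJ)/def2-SVP. Between B3LYP/def2-SVP and B3LYP-D3(BJ)/def2-SVP this step's barrier moves by -0.8 kcal/mol: from 39.3 kcal/mol to 38.5 kcal/mol. The 476 steps of its class computed alike show -1.0 kcal/mol in the median for that change, eight of ten between -1.7 kcal/mol and -0.1 kcal/mol: this step lies inside that span. In eight of ten or more of these steps the class's median, added to the barrier at B3LYP/def2-SVP, gave the barrier at B3LYP-D3(BJ)/def2-SVP to within 0.9 kcal/mol: on a next step of the class computed alike allow for that much. For this step too the sum came within the allowance: 38.3 kcal/mol, 0.2 kcal/mol from its barrier at B3LYP-D3(BJ)/def2-SVP.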